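How do I read `N#Cc1cccc([C:5]2=[CH:4][CH2:9]O[CH2:6]2)c1>>N#Cc1cccc(-[c:5]2[cH:4][cH:9]o[cH:6]2)c1.[H][H]`, and how high is the barrier of that step?

Start with the bonds that have to be made and broken. H9-H6 forms, and it is the one new bond as drawn. H9-C9 breaks and C6-H6 breaks, so the two hydrogens leave the ring and end up joined to each other as a molecule of dihydrogen.

Now find those atoms in the reactant. Its ring has five members: C5, C4, C9, the oxygen and C6. The oxygen is bonded to both C9 and C6, and each of those carbons carries two hydrogens, one of them named: H9 on C9 and H6 on C6. The two departing hydrogens therefore start on different carbons, with the oxygen between those carbons.

Next, follow the electrons that remain in the ring. The reactant has one double bond in it, between C4 and C5. C5 also carries an aryl group, whose cyano group stands meta to the point of attachment, and none of the bonds of that aryl group changes as drawn. In the product the five-membered ring is a furan. C9-C4 rises to a double bond. C5-C6 rises to a double bond. C4-C5 drops to a single bond. C9 and C6 each keep one hydrogen, C4 keeps its own, and the oxygen keeps both of its ring bonds. No atom bears a formal charge on either side of the arrow. All of these changes belong to the same step, so a single saddle point separates the reactant from the furan and dihydrogen, and its height is what you are asking about.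

No structure was relaxed in a solvent: each number there rests on single points at the gas-phase geometries and is set against the gas phase; energies are electronic, at B3LYP-D3(BJ)/def2-SVP, the barrier counted from the minimum at the reactant end of the path; 0.5 kcal/mol or less counts as about the same.

The calculation finds a barrier of 51.3 kcal/mol in the gas phase.

For acetonitrile, the conductor-like model raises the barrier by 0.4 kcal/mol; SMD raises it by 0.5 kcal/mol: both count as about the same as in the gas phase.

For toluene, the conductor-like model raises the barrier by 0.2 kcal/mol; SMD raises it by 0.4 kcal/mol: both count as about the same as in the gas phase.

Between the two solvents in the conductor-like model the barrier differs by 0.2 kcal/mol, which counts as about the same.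

Charges are IAO charges.

The named atoms are the ring carbons C4, C5, C6 and C9 and the hydrogens H6 and H9: at them H9-C9 and C6-H6 break, H9-H6 forms, C9-C4 and C5-C6 rise to double bonds, and C4-C5 drops to a single bond.

At the transition state the named atoms bear 0.24 e less charge, signs aside, than at the reactant end of the path.

Of every 100 steps computed alike whose named atoms bear over 0.10 e less charge, signs aside, at the transition state, acetonitrile in the conductor-like model lowers the barrier in 31, leaves it about the same in 38 and raises it in 31: this step is one of the 38 with about the same barrier; in SMD acetonitrile leaves this step's barrier about the same.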